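`C[C:8](F)=[C:4]=O.COC(=O)OC[CH:5]=[O:2]`

A methyl group and a fluorine sit on C8 of the ketene `C[C:8](F)=[C:4]=O`, and a methylene group bearing a methyl carbonate sits on C5 of the aldehyde `COC(=O)OC[CH:5]=[O:2]`. The step as drawn is `C[C:8](F)=[C:4]=O.COC(=O)OC[CH:5]=[O:2]>>COC(=O)OC[C@H:5]1[C@@:8](C)(F)[C:4](=O)[O:2]1`. As drawn, from left to right, this step is a [2+2] cycloaddition of a ketene with a carbonyl compound to a beta-lactone. C8 carries no hydrogen: its partners are the methyl carbon, the fluorine and C4, to which it is joined by a double bond. C4 is the central carbon of the ketene and has two double bonds and no further substituent: one double bond goes to C8, the other to an oxygen that has no label in the reaction. In the aldehyde, C5 also has three partners: one hydrogen, the methylene carbon and O2, to which it is joined by a double bond. O2 is the terminal oxygen of that carbonyl group and bears nothing else. The methylene carbon is bonded to an oxygen of the carbonate, whose central carbon carries a carbonyl oxygen and a methoxy group; none of these atoms has a label, and no bond among them changes in the step. C8-C5 forms between the substituted ketene carbon and the aldehyde carbon, and C4-O2 forms between the central ketene carbon and the aldehyde oxygen. C8-C4 drops to a single bond, and C5-O2 drops to a single bond. The product `COC(=O)OC[C@@H:5]1[O:2][C:4](=O)[C@:8]1(C)F` contains a new four-membered ring of C5, C8, C4 and O2. In it, C8 now bears the methyl group, the fluorine, C4 and C5; C5 bears its hydrogen, the methylene group, C8 and O2; and C4 bears the unlabelled oxygen as a carbonyl oxygen, along with C8 and O2. C5 and C8 are both stereocentres, each with one configuration as drawn. In this class two molecules meet at the saddle point; level, geometries and harmonic frequencies: B3LYP-D3(BJ)/def2-SVP; ideal gases, 298.15 K, 1 atm each; barriers count from the separated molecules. From electronic to Gibbs free energy a barrier adds three changes: zero-point energy, thermal enthalpy, and entropy times minus the temperature. A correction of +13.8 kcal/mol leads from 12.7 kcal/mol in electronic energy to 26.5 kcal/mol in free energy. Two molecules become one unit at the saddle point, so free motion turns into vibration: the entropy term alone comes to +13.4 kcal/mol. Over 380 counted reactions of the class: a median of +14.2 kcal/mol, +13.6 kcal/mol to +15.1 kcal/mol for four in five; here it lies inside that range. Adding 14.2 kcal/mol to the electronic barrier of each of these reactions gave the one in free energy to within 0.9 kcal/mol in at least four cases in five: the margin to keep. This reaction's own sum, 26.9 kcal/mol, misses the computed 26.5 kcal/mol by 0.4 kcal/mol: inside the margin.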